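`C[C:7](C)([O:11]N)[CH2:1][C:8]#N>>C[C:7](C)=[CH2:1].N#[C:8][O:11]N` is the first reaction. `C[C:2](=O)[N:4](O)[NH:12]N>>C[CH:2]=O.N/[N:12]=[N:4]\O` is the second reaction. Does the nitrile that sheds an alkene or the acetyl compound that sheds an aldehyde face the higher barrier, and by how much does the gap between them differ between electronic energy and free energy?

Start with the first reaction. Its reactant, `C[C:7](C)([CH2:1][C:8]#N)[O:11]N`, is a nitrile whose centre is C7, a carbon with four neighbours and no hydrogen. C7 carries two methyl groups, the oxygen O11 and the methylene carbon C1. O11 in turn carries an amino group, and the whole unit on C7 is an aminooxy group. C1 links C7 to C8, the carbon of the cyano group. Read along the molecule, the named atoms make a chain: O11, C7, C1, C8. The two ends of that chain, O11 and C8, are unconnected in the reactant.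

Now the changes along the chain. C7-O11 breaks, and the aminooxy group leaves C7. C1-C8 breaks, and the cyano group leaves C1. O11-C8 forms, and the oxygen now sits on the cyano carbon. C7-C1 rises to a double bond. That makes two bonds that break, one that forms and one that gains double-bond character. The reacting atoms O11, C7, C1 and C8 form a ring of four atoms at the transition state.

The right side of the drawing holds two molecules. One is `[CH2:1]=[C:7](C)C`, an alkene with both methyl groups on C7 and a methylene end at C1. The other is `N#[C:8][O:11]N`, in which C8 bears O11 and, through it, the amino group. The double bond between the two carbons was absent at the start, and so was the link from the cyano carbon to oxygen. The cyano group keeps its triple bond, the amino group stays on its oxygen, and the methyl groups take no part. Every hydrogen of the reactant stays on the atom that held it.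

Turn to the second reaction. Its reactant, `C[C:2](=O)[N:4](O)[NH:12]N`, holds a chain of three nitrogens. At one end of the chain stands N4, which bears a hydroxyl group and an acetyl group, the latter joined through its carbonyl carbon C2. The middle nitrogen, N12, carries one hydrogen, H12, and links N4 to a terminal amino group. C2 keeps its methyl group and its doubly bonded oxygen throughout.

Here too the changes can be read off one by one. N4-C2 breaks, and the acetyl group leaves the nitrogen chain. N12-H12 breaks, and H12 leaves the middle nitrogen. C2-H12 forms, and the carbonyl carbon now holds that hydrogen. N4-N12 rises to a double bond. Again two bonds break, one forms and one gains double-bond character. The reacting atoms C2, N4, N12 and H12 form a ring of four atoms at the transition state.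

On the right side stands `C[CH:2]=O`, acetaldehyde, in which C2 bears the former H12 where it once bore N4. Beside it stands `N/[N:12]=[N:4]\O`, still a chain of three nitrogens, now with a double bond between N4 and N12. The hydroxyl group remains on N4 and the amino group remains on N12. The hydrogen on the carbonyl carbon and the double bond inside the chain are what the end has and the start lacked.

The two drawings share a plan. Each reactant has a pair of neighbouring atoms at its heart. In the nitrile that pair is C7 and C1. In the acetyl compound that pair is N4 and N12. Each atom of the pair gives up one neighbour, the pair ends joined by a double bond, and the two neighbours given up meet in a new molecule. Both reactants also hold a nitrogen-oxygen bond, and in each it stays untouched.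

The drawings part in what the plan is carried out with. The new double bond joins two carbons in the one case and two nitrogens in the other. The two groups that meet in the nitrile are a cyano group and an aminooxy group. The two that meet in the acetyl compound are an acetyl group and a lone hydrogen. The nitrile has a triple bond and no carbonyl group; the acetyl compound has a carbonyl group, a hydroxyl group and no triple bond.

Laid side by side, one or more of the bonds that form or break in the second reaction end at a hydrogen atom, in the first reaction none does; both start from one molecule and end as more than one; the two are paired because their electronic barriers lie within 5.0 kcal/mol, their heavy atoms within three, they share no molecule and are not of one class.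

Bonds to hydrogen can be counted straight off the drawings. The nitrile has three on each methyl group, two on C1 and two on its amino group, ten in all. The acetyl compound has three on its methyl group, one on the hydroxyl oxygen, H12 on N12 and two on its amino group, seven in all.

The level is ωB97M-V/def2-TZVP on geometries from B3LYP-D3(BJ)/def2-SVP in the gas phase throughout; each barrier is counted from the minimum at the reactant end of the path. A frequency calculation at B3LYP-D3(BJ)/def2-SVP gives the zero-point and thermal terms; the temperature is 298.15 K.

The barrier of the first reaction, kind by kind, in kcal/mol: 77.6 (electronic energy), 74.9 (with zero-point energy), 75.0 (enthalpy), 74.6 (free energy, harmonic, 1 atm), 74.7 (free energy, low modes after Grimme, 1 M).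

From electronic energy to free energy, the second reaction's barrier in kcal/mol reads 74.2 (electronic energy), 69.2 (zero-point energy added), 68.9 (enthalpy), 69.3 (free energy, harmonic, 1 atm), 69.7 (free energy, low modes after Grimme, 1 M).

Each drawing has one molecule on its left side and two on its right. Moving the standard state from 1 atm to 1 M leaves both free-energy barriers as they are: in each reaction one species goes in and one saddle point comes out. The low modes' treatment after Grimme moves the first reaction's barrier by about 0.0 and the second's by about +0.4 kcal/mol in the last step, apart from the standard state.

In electronic energy the first reaction's barrier is the higher by 3.4 kcal/mol, in free energy (low modes after Grimme, 1 M) by 5.0 kcal/mol: the gap has grown by 1.6 kcal/mol. Zero-point energy changes the first reaction's barrier less the second's by +2.3, the step to enthalpy by +0.4, the step to free energy by -0.8 and the last step by -0.3 kcal/mol: +1.6 kcal/mol in all, from +3.4 kcal/mol in electronic energy to +5.0 kcal/mol in free energy (low modes after Grimme, 1 M); a plus raises the first reaction's barrier against the second's. Of the four steps zero-point energy moves the gap most; that step leads in 81 of every 100 pairs of this kind (a hydrogen at the changing bonds in one reaction alone; both from one molecule to more than one) drawn as this one is, computed alike, in which one step leads at all; the parts of zero-point energy and of the step to free energy have opposite signs. Zero-point energy shifts the second reaction's barrier by -5.0 and the first reaction's by -2.7 kcal/mol; 2.3 kcal/mol lies between the two steps, and the lower one is the second reaction's.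

The bond N12-H12 sits on the middle nitrogen of the three-nitrogen chain in the second reaction. The first reaction has ten modes above 2,500 cm-1 in the reactant and ten at the saddle point; the second has seven and six; in both the first count equals the number of bonds to hydrogen atoms; in the second reaction one bond to hydrogen breaks, N12-H12, and one such mode is missing at the saddle point; in the first reaction none breaks and none is missing. Across both drawings, the modes above 2,500 cm-1 move the first reaction's barrier by 0.0 and the second's by -5.8 kcal/mol: the second reaction's part is the lower by 5.8 kcal/mol; all other modes together move the first's by -2.7 and the second's by +0.8 kcal/mol. For the nitrile and the acetyl compound, in this pair, as in 82 of 100 of its kind, the lower zero-point step is that of the reaction with a hydrogen among the atoms whose bonds form or break; here every pair of the kind is counted, whichever step leads, and only the two zero-point steps are compared. Stretches of bonds to hydrogen make up the modes above 2,500 cm-1; the second reaction's saddle point has one such stretch fewer than the reactant, that of the bond to hydrogen that breaks, and that stretch's zero-point energy comes off the barrier; the modes above 2,500 cm-1 put 5.8 kcal/mol between the two zero-point steps, and all other modes together take back 3.5 kcal/mol of it.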